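A: Here is the whole step, start and end: `[Rh+2:5]<-1<-2<-3<-4(<-[c]5(C)[c]4(C)[c-]1(C)[c]3(C)[c]52C)([O:4]C(=[O:6])C)<-[n:3]1c(cnc(c1-c1[cH:1]n(C)nc1)C#N)N1CCN(C(=O)C2CC2)[C@H](C)C1>>[Rh+2:5]<-1<-2<-3<-45(<-[c-]6([c]4(C)[c]3([c]1([c]26C)C)C)C)(<-[O:4]=C([OH:6])C)<-[n:3]1c(-c2cnn([c:1]25)C)c(ncc1N1C[C@H](N(C(C2CC2)=O)CC1)C)C#N`

B: The neural network potential OrbMol v2 yielded both energies and geometries.

A: Arrows in the drawing mark atoms through which ligands lend electrons to the metal, and arrows from neighbouring carbons stand together for one side-on hold. Let us walk in from the far end, at the cyclopropane ring. It carries a carbonyl group, and that carbonyl sits on a nitrogen of a piperazine ring.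

B: The ring carbon beside that nitrogen holds a methyl group and is a stereocentre. The other piperazine nitrogen sits on a pyrazine ring, at a carbon bonded to N3.

A: On the far side of N3, the next carbon bears a pyrazole ring, and the carbon after it bears a cyano group. In the pyrazole, C1 carries H1 and stands between the carbon joined to the pyrazine and the nitrogen with a methyl group.

B: And N3 leads us to the metal, Rh5. The ligands of Rh5 at the start include pentamethylcyclopentadienyl and acetate. O4 and O6 share one carbon, and only O4 sits on Rh5.

A: In the drawing Rh5-C1 and H1-O6 form while C1-H1 breaks. In the end drawing, Rh5 holds C1, N3 and O4, and the former H1 sits on O6.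

B: As drawn, the step is a metalation of an aromatic carbon by rhodium, with the proton passed to a bound carboxylate.

A: How far does Rh5 stand from C1, and how does it approach?

B: Rh5-C1 goes from 2.71 Å in the first minimum to 2.21 Å at the saddle and to 2.01 Å in the second minimum.

A: How far along is the hydrogen?

B: In the first minimum C1-H1 is 1.08 Å, at the saddle point 1.32 Å. H1-O6 is 1.30 Å at the saddle and 0.98 Å in the second minimum.

A: Does H1 travel in a line between C1 and O6?

B: The angle C1-H1-O6 measures 173° at the saddle point.

A: What happens at O4, and how do the atoms around Rh5 sit?

B: Rh5-O4 moves from 2.07 Å through 2.12 Å in the transition state to 2.19 Å. The angle O4-Rh5-C1 is 93° in the transition state. At the transition state the angle N3-Rh5-C1 is 75°, in the second minimum 77°.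

A: And the energies?

B: OrbMol v2 imitates ωB97M-V/def2-TZVPD, and a small network trained at this level on similar steps corrected its electronic energies.

A: Electronic energies include no zero-point energy, and a hydrogen moves in this step.

B: The scale is gas-phase electronic energy, from the starting minimum. The path crosses an activation barrier of 7.7 kcal/mol. The path was traced from one initial conformer.

A: Where does the path end?

B: The second minimum sits 7.0 kcal/mol below the first. Leaving it takes a return barrier of 14.7 kcal/mol.

A: What charge does the system carry?

B: The complex is a singly charged cation, computed without a counterion.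

A: Where do the neighbouring events of the cycle stand?

B: Opening the carboxylate chelate comes before this step and is not in the barrier. Just this one step of the cycle was calculated.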